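`C=[C-:7][NH+:2]=[CH2:4].C[C@@H:6]1N[CH2:3]1>>C=[C:7]1[NH:2][CH2:4][CH2:3]N[CH:6]1C` Two new bonds, C6-C7 and C3-C4, form between the partners, and the ring bond C6-C3 breaks. As drawn, one partner is an open chain with a carbanionic carbon beside a protonated iminium nitrogen that carries a terminal methylene group; the other is a methyl-substituted aziridine, a three-membered ring. The product is a six-membered ring holding two amine nitrogens and an exocyclic methylene group. In the calculation, where the path begins, the two partners lie side by side in one complex.

The IAO charges on the labelled atoms, at B3LYP-D3(BJ)/def2-SVP, in e, each at the reactant end of the path, at the transition state and at the product end: C7 -0.19, 0.01, 0.10; C6 -0.01, 0.00, 0.00; C3 -0.18, -0.19, -0.13; C4 -0.26, -0.32, -0.14; N2 -0.07, -0.17, -0.34. C7 is the carbon drawn with the formal negative charge, placed between the terminal double bond and the protonated nitrogen N2 of the chain; among the labelled atoms C7 has become more positive by 0.20 e on the way to the transition state, more than any other. The aziridine is drawn neutral, and the formal charges of the chain cancel within that molecule; between the two, neither partner's net charge reaches 0.05 e at the transition state.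

Bond by bond, the Wiberg order (IAO basis, at B3LYP-D3(BJ)/def2-SVP) at the reactant end of the path, the transition state, the product end: C6-C7 0.00, 0.38, 0.96; C3-C4 0.00, 0.28, 1.00; C6-C3 0.98, 0.59, 0.00; C4-N2 1.52, 1.28, 1.00. Over the bonds that form or break (C6-C7, C3-C4 and C6-C3), and not over those that only change their order, the synchronicity at the transition state comes to 0.89; at 1 all of them would have gone through the same share of their change in bond order. The carbon-carbon bond of the aziridine ring opens in the same step in which both of its carbons are joined to the chain, at C7 and C4, and for this step the calculation gives a 42.4 kcal/mol barrier in electronic energy above the separated molecules at ωB97M-V/def2-TZVP//B3LYP-D3(BJ)/def2-SVP in the gas phase.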